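Let us begin with what the forecaster had in front of it, and with what it lacked. It had the two structures, the list of bonds that change, the level, the medium and the question. It had no number from the calculation. You are now in the same seat, so start with the drawing: `COC(=O)[CH:3]=[N+:7]=[N-:4].C[C:8]([N+](=O)[O-])=[CH2:9]>>COC(=O)[C@@H:3]1[N:7]=[N:4][CH2:9][C@@:8]1(C)[N+](=O)[O-]`.

The step drawn here, read from left to right, is a 1,3-dipolar cycloaddition of a diazo compound to an alkene.

Partner A is `COC(=O)[CH:3]=[N+:7]=[N-:4]`, which bears C3, N4 and N7, and partner B is `[CH2:9]=[C:8](C)[N+](=O)[O-]`, which bears C8 and C9.

What can you read off the drawing? C3 carries the ester group and one hydrogen, and it stands at one end of the chain C3, N7, N4. C8 carries the nitro group and the methyl group, and C9 is the methylene end of the double bond. Two bonds form, C3-C8 and N4-C9. C8-C9 drops to a single bond, and so does C3-N7. The drawn ring has five atoms, namely C3, N7, N4, C9 and C8, and it holds a double bond between N7 and N4.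

What could anyone reason from that? The forecaster reasoned that both partners were activated and that the step should be strongly exothermic. It reasoned that the transition state should then come early, with both forming bonds still long and the ring still open. The forecaster argued that the two groups on C8 should keep C3 at a distance. N4 should approach the open methylene end at C9 more closely, so the forecaster expected N4-C9 to be the shorter forming bond. From the same two points the forecaster inferred the height of the barrier, and it guessed one length for each forming bond.

Now let us turn to the calculation, and take the bond at the substituted carbon. The optimised structure has C3-C8 at 2.25 Å at the transition state.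

The forecast of 2.40 Å for C3-C8 is 0.15 Å longer than the calculated value and counts as a hit.

Next, what about the nitrogen end? Here the calculation has N4-C9 at 2.05 Å.

The forecast of 2.22 Å for N4-C9 is 0.17 Å longer than the calculated value.

To give you a yardstick, the closed ring carries C3-C8 at 1.56 Å at the product end of the path and N4-C9 at 1.47 Å.

Which motion carries the system across the pass? The computed vibrations include a single imaginary frequency of 456i cm-1. Of the stretching of the two forming bonds in the imaginary mode, C3-C8 makes up 54%, and of the stretching of the two forming bonds in the imaginary mode, N4-C9 makes up 46%. Along the path the bonds change in one stage.

How far have the bonds come by then? To answer that you need a scale, and here the bond orders are of Wiberg's kind, in the IAO basis and the charges are IAO charges, at B3LYP-D3(BJ)/def2-SVP. Look at the two new contacts, where you find a C3-C8 bond order of 0.33 at the transition state and an N4-C9 bond order of 0.43. Inside the partners the computed values are a C3-N7 bond order of 1.25, a C8-C9 bond order of 1.44 and an N7-N4 bond order of 2.26. Now put the new contacts on a percentage scale. C3-C8 has covered 35% of the way to its product bond order, and N4-C9 has covered 42% of the way to its product bond order. On average the two forming bonds stand at 39% of their change in bond order.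

The blind forecast that the transition state would be early holds: the transition state is early.

Has any charge moved between the two molecules? Partner A has given up 0.10 e of charge at the transition state, and partner B has taken up 0.10 e of charge at the transition state.

Now you are ready for the energies. Unless something else is named, an energy here is an electronic energy at ωB97M-V/def2-TZVP on geometries from B3LYP-D3(BJ)/def2-SVP in the gas phase, and a barrier is counted from the separated molecules. For the step as a whole the calculation has a reaction energy of -29.5 kcal/mol in electronic energy between the separate, relaxed molecules of the two sides at ωB97M-V/def2-TZVP//B3LYP-D3(BJ)/def2-SVP in the gas phase.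

What does it cost to bend each molecule into its shape at the top of the climb? The electronic distortion energy of partner A at B3LYP-D3(BJ)/def2-SVP in the gas phase, 24.1 kcal/mol, is larger than that of partner B, 11.4 kcal/mol. The account of the climb closes with the attraction between the bent molecules: the 24.1 kcal/mol of electronic energy to distort partner A, the 11.4 kcal/mol of electronic energy to distort partner B and the electronic interaction energy of -23.5 kcal/mol between them add up to the barrier of 12.0 kcal/mol in electronic energy above the separated molecules at B3LYP-D3(BJ)/def2-SVP in the gas phase.

What does a continuum of acetonitrile do to that figure? Going from the gas phase to a conductor-like polarizable continuum model of acetonitrile at B3LYP-D3(BJ)/def2-SVP, in electronic energy, raises the barrier, counted from the separated molecules, by 1.5 kcal/mol. With the other model of that solvent, going from the gas phase to the SMD (solvation model based on density) continuum model of acetonitrile at B3LYP-D3(BJ)/def2-SVP, in electronic energy, moves the barrier, counted from the separated molecules, by 0.4 kcal/mol, which counts as about the same.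

Back in the gas phase, how high is the climb across the methods?

With the saddle point and the minima on both sides kept as optimised at B3LYP-D3(BJ)/def2-SVP, the barrier in electronic energy above the separated molecules in the gas phase comes to 12.0 kcal/mol at B3LYP-D3(BJ)/def2-SVP, 15.3 kcal/mol at M06-2X/6-311+G(d,p), 13.5 kcal/mol at M06-2X/6-31G(d), 14.6 kcal/mol at PBE0-D3(BJ)/def2-TZVP and 17.0 kcal/mol at ωB97M-V/def2-TZVP.

The blind forecast of 14.0 kcal/mol for the barrier in electronic energy above the separated molecules at ωB97M-V/def2-TZVP//B3LYP-D3(BJ)/def2-SVP in the gas phase lies 3.0 kcal/mol under the calculated value.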